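Exam question: how high is the barrier of the step below, and how far does that number differ from one level of theory to the next?

The step as drawn is `CCO[C:9](COC/[CH:3]=[CH:8]/[CH:6]=[CH2:1])=[CH2:2]>>CCO[C@@:9]12COC[C@H:3]1[CH:8]=[CH:6][CH2:1][CH2:2]2`. C9 carries an ethoxy group and a double bond to the methylene end C2. A further arm on C9 runs through a methylene group, an ether oxygen and a second methylene group to C3. C3 holds one hydrogen and starts a chain of alternating bonds: C3 is double-bonded to C8, C8 is single-bonded to C6, and C6 is double-bonded to the methylene end C1.

Two bonds form, C1-C2 and C3-C9. The new bond C3-C9 closes a five-membered ring that holds the oxygen, and the new bond C1-C2 closes a six-membered carbon ring. C1-C6, C8-C3 and C2-C9 each drop to a single bond, and C6-C8 rises to a double bond. C3 and C9 are the atoms that the two rings share.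

As drawn, from left to right, this step is an intramolecular Diels-Alder reaction.

In the calculation the transition state is trans: the two atoms on C3 and C9 that lie in neither ring are on opposite sides of C3-C9. The saddle point and the minima on both sides were optimised at B3LYP-D3(BJ)/def2-SVP, and every other level here is a single point on those geometries. The level is B3LYP-D3(BJ)/def2-SVP in the gas phase, the energies are given in electronic energy and a barrier is counted from the reactant at its lowest located minimum, unless something else is named.

Two questions are open. What does going to B3LYP-D3(BJ)/def2-TZVP do to the barrier, and what does going to PBE0-D3(BJ)/def2-TZVP do? How high is the barrier at each level?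

From B3LYP-D3(BJ)/def2-SVP to B3LYP-D3(BJ)/def2-TZVP//B3LYP-D3(BJ)/def2-SVP the barrier, counted from the reactant at its lowest located minimum, rises by 2.5 kcal/mol; both barriers are in electronic energy in the gas phase. For the second single-point level, from B3LYP-D3(BJ)/def2-SVP to PBE0-D3(BJ)/def2-TZVP//B3LYP-D3(BJ)/def2-SVP the barrier, counted from the reactant at its lowest located minimum, moves by 0.1 kcal/mol: the two values count as about the same; both barriers are in electronic energy in the gas phase.

As for the barriers themselves, level after level on the same structures (the saddle point and the minima on both sides, from B3LYP-D3(BJ)/def2-SVP), the barrier in electronic energy above the reactant at its lowest located minimum in the gas phase reads 24.7 kcal/mol at B3LYP-D3(BJ)/def2-SVP, 27.2 kcal/mol at B3LYP-D3(BJ)/def2-TZVP and 24.8 kcal/mol at PBE0-D3(BJ)/def2-TZVP.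

The whole step, from reactant to product, remains to be answered for. The calculation gives a reaction energy of -26.2 kcal/mol at B3LYP-D3(BJ)/def2-SVP in the gas phase, in electronic energy, between the reactant and the product, each at its lowest located minimum. Next in the same order of levels comes a reaction energy of -20.5 kcal/mol at B3LYP-D3(BJ)/def2-TZVP//B3LYP-D3(BJ)/def2-SVP in the gas phase, in electronic energy, between the reactant and the product, each at its lowest located minimum. The third entry is a reaction energy of -31.8 kcal/mol at PBE0-D3(BJ)/def2-TZVP//B3LYP-D3(BJ)/def2-SVP in the gas phase, in electronic energy, between the reactant and the product, each at its lowest located minimum.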